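The bond to be made and the bond to be broken in `CC(C)(O[Si](C)(C)C)[CH:2]=[O+:6][BH3-:5]>>CC(C)(O[Si](C)(C)C)[CH2:2][O:6][BH2:5]` share a single hydrogen: H5-C2 forms and B5-H5 breaks, which carries H5 from boron to carbon within one molecule. The reactant is a borane bound through its boron, B5, to a carbonyl oxygen, O6. B5 bears H5 and two other hydrogens and is drawn with a negative formal charge. O6 is drawn with a positive formal charge and is joined by a double bond to C2. C2 is the carbon that receives H5. It carries one hydrogen of its own, and its remaining single bond goes to a saturated carbon. That neighbouring carbon bears two methyl groups and an oxygen, and this oxygen is bonded to a silicon atom with three methyl groups of its own. In the product, which carries no formal charge on any atom, C2-O6 drops to a single bond, C2 bears two hydrogens, the former H5 among them, and B5 bears two hydrogens.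

For this reaction's class there is a card (a summary in numbers, counted over reactions of one class), made from 44 reactions that we computed ourselves; as drawn, each is a hydride shift from boron to carbon in the Lewis adduct of a borane and a carbonyl compound; these reactions all start from the adduct of formaldehyde, an aldehyde whose formyl group stands on a saturated carbon, methyl glyoxylate, or a ketone, and borane or dimethylborane, and have their barrier counted from that adduct, not from the free reactants. The setting: electronic energy, ωB97M-V/def2-TZVP//B3LYP-D3(BJ)/def2-SVP, the gas phase; a barrier is measured from the minimum at the reactant end of the path. Eight of ten barriers of the card lie between 11.0 kcal/mol and 14.8 kcal/mol; the median is 13.2 kcal/mol. Tried on its own members, each left out in turn, the median of the others misses the calculated barrier by 1.1 kcal/mol on the mean; 82% of these estimates lie within two kcal/mol. Made without this reaction, the estimate is 13.2 kcal/mol. The calculation on this reaction itself puts the barrier at 13.9 kcal/mol. Held against the range that eight in ten of the card's barriers fill, this barrier lies inside it. The estimate came out 0.7 kcal/mol too low, a miss smaller than the card's mean error of 1.1 kcal/mol. At the saddle point, for H5-C2 eight of ten of the card's reactions have 1.95 Å to 2.12 Å, the card estimates 2.06 Å, and the calculation gives 2.10 Å; for B5-H5 eight of ten of the card's reactions have 1.24 Å to 1.26 Å, the card estimates 1.24 Å, and the calculation gives 1.24 Å.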